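Which groups sit at the reacting atoms of this boron adduct, and which bonds are different on the product side?

Let us take that straight from the drawing: `C[Si](C)(C)C/[CH:1]=[O+:9]/[BH3-:8]>>C[Si](C)(C)C[CH2:1][O:9][BH2:8]`.

The step drawn here, read from left to right, is a hydride shift from boron to carbon in the Lewis adduct of a borane and a carbonyl compound.

The left side is one molecule, `[BH3-:8]/[O+:9]=[CH:1]/C[Si](C)(C)C`. Its carbon C1 bears a trimethylsilylmethyl group, with the silicon one carbon away from C1. Boron, B8, carries three hydrogens, one of them H8, and a formal minus charge. The oxygen O9 carries a formal plus charge.

The right side is also one molecule, `[BH2:8][O:9][CH2:1]C[Si](C)(C)C`, and it carries no formal charges. New on this side is the bond H8-C1, between the hydrogen and the carbon. Gone is the bond B8-H8, between the boron and that same hydrogen. C1-O9, drawn double on the left, drops to a single bond. On the right, C1 is a methylene carbon with two hydrogens, one of them the former H8, and B8 holds two hydrogens.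

Energies, geometries and harmonic frequencies alike come from B3LYP-D3(BJ)/def2-SVP, gas phase; the class is one in which one molecule becomes another; both reaction energies are differences between the reactant and the product, each at its lowest located minimum, product side less reactant side. This step has an electronic reaction energy of -31.6 kcal/mol; with zero-point energy it stands at -29.2 kcal/mol: a correction of +2.4 kcal/mol. The correction is a change in zero-point energy, the energy that every vibration keeps even at absolute zero: as many molecules leave as entered, and what changes is how stiff the vibrations are. Over 14,077 computed steps of every class in which one molecule becomes another (up to 26 non-hydrogen atoms), the median correction is 0.0 kcal/mol, four in five from -0.9 kcal/mol to +1.8 kcal/mol; where no class is known, nothing is added to the electronic reaction energy; keep a margin of 1.8 kcal/mol. For the 253 steps counted in this class alone the correction has a median of +2.6 kcal/mol and spans +2.1 kcal/mol to +2.8 kcal/mol in four cases of five; this step lies inside that range. Knowing the class sharpens the estimate: add 2.6 kcal/mol to the electronic reaction energy of a further step to reach the one with zero-point energy, margin 0.5 kcal/mol (how far that range reaches from its median); it is the correction's spread that the margin measures: how accurate the reaction energy is at this level is another matter. This step by the coarser rule: -31.6 kcal/mol unchanged, against -29.2 kcal/mol from the calculation, a gap of 2.4 kcal/mol, outside that rule's margin of 1.8 kcal/mol. Worked with the class's median, -31.6 kcal/mol plus 2.6 kcal/mol comes to -29.0 kcal/mol, 0.2 kcal/mol from the computed -29.2 kcal/mol, inside the class's margin of 0.5 kcal/mol; of the two the class's rule lands nearer.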